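What happens to the bonds in `C/[C:5](=[C:6](\N)[CH:7]=O)[CH2:1]O>>O=[CH:7][CH2:1]O.C[C:5]#[C:6]N`, and what barrier does the calculation give for this step?

The bonds to make and break are these: C1-C7 forms, C1-C5 breaks and C6-C7 breaks, while C5-C6 goes from a double bond to a triple bond as drawn. The steps of its class are taken from two public data sets and computed anew: those in which the same pattern of bonds between the same elements forms, breaks and changes in order.

Take the reactant, `C/[C:5]([CH2:1]O)=[C:6](\N)[CH:7]=O`, one open-chain molecule built around the double bond C5-C6. C5 carries a methyl group and a hydroxymethyl group, whose carbon is C1. C6 carries an amino group and a formyl group, whose carbon is C7. As drawn, the methyl and amino groups stand on one side of the double bond, and C1 and C7 stand on the other. C1 and C7 sit on neighbouring carbons, and the reactant has no bond between them.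

C1 holds two hydrogens and a hydroxyl group, and C7 holds one hydrogen and a carbonyl oxygen. These stay where they are through the step, as do the methyl group on C5 and the amino group on C6.

One molecule gives two. The new bond C1-C7 makes `O=[CH:7][CH2:1]O`, hydroxyacetaldehyde, with C7 as its aldehyde carbon and C1 as the carbon bearing the hydroxyl group. What remains is `C[C:5]#[C:6]N`, an alkyne whose new triple bond C5-C6 has the methyl group on C5 and the amino group on C6. At the saddle point the reacting atoms C1, C5, C6 and C7 form a ring of four atoms.

Counted from the minimum at the reactant end of the path: electronic energies, gas phase, geometries from B3LYP-D3(BJ)/def2-SVP throughout. 93.8 kcal/mol at B3LYP/def2-SVP, 93.9 kcal/mol at B3LYP-D3(BJ)/def2-SVP: this step's barrier moves by +0.1 kcal/mol between the two. That move has a median of -0.1 kcal/mol in its class (64 steps computed alike) and runs from -0.8 kcal/mol to +0.5 kcal/mol in eight of ten: this step lies inside that span. A small median move, -0.1 kcal/mol: what counts on a next step of this class computed alike is the allowance, 0.7 kcal/mol around the barrier at B3LYP/def2-SVP with the median added: it held in eight of ten or more of these steps. For this step the sum is 93.7 kcal/mol and the barrier at B3LYP-D3(BJ)/def2-SVP 93.9 kcal/mol: 0.2 kcal/mol apart, within the allowance; taken as it is, the barrier at B3LYP/def2-SVP misses that at B3LYP-D3(BJ)/def2-SVP by 0.1 kcal/mol; this step is one of the 64 steps counted.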